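The groups on and next to the reacting atoms can be read straight from the drawing: `N#CC[C:2]#[N+:5][S-:3].COC(=O)[C:6](SC)=[CH2:4]>>COC(=O)[C@:6]1(SC)[S:3][N:5]=[C:2](CC#N)[CH2:4]1`. As drawn, from left to right, this step is a 1,3-dipolar cycloaddition of a nitrile sulfide to an alkene. The nitrile sulfide `N#CC[C:2]#[N+:5][S-:3]` has its three reacting atoms in a row: C2, N5 and S3. C2 is joined to N5 by a triple bond, N5 carries the formal positive charge, and S3, at the end of the chain, carries the formal negative charge. C2 bears one substituent, a cyanomethyl group: a methylene carbon stands between C2 and the cyano group, and that cyano group has no part in the bond changes as drawn. The alkene `COC(=O)[C:6](SC)=[CH2:4]` has its double bond between C4 and C6, and the two ends differ. C4 is a methylene end, with two hydrogens and no other substituent. C6 has no hydrogen and bears two groups, a methyl ester group attached through its carbonyl carbon and a methylsulfanyl group attached through sulfur. The drawing pairs the ends crosswise: the carbon of the nitrile sulfide meets the methylene end, and the sulfur meets the substituted carbon. Two bonds form, C2-C4 and S3-C6. C4-C6 drops to a single bond. C2-N5, a triple bond in the reactant, is drawn as a double bond in the product. No bond is drawn as breaking. The product `COC(=O)[C@@:6]1(SC)[CH2:4][C:2](CC#N)=[N:5][S:3]1` holds a new five-membered ring of C2, C4, C6, S3 and N5, and it carries no formal charge. C6 is now a quaternary stereocentre bearing the ester group, the methylsulfanyl group, S3 and C4, and C2 is a ring carbon that bears the cyanomethyl group. The geometries come from B3LYP-D3(BJ)/def2-SVP; the barriers, electronic energies in the gas phase, count from the complex of the two partners. The barriers here count from the complex to which the two molecules first bind: at B3LYP-D3(BJ)/def2-SVP it lies 12.0 kcal/mol below them, and from them the barrier would read -5.5 kcal/mol, a negative number. The depth of the complex is no sharp number here: in a double-zeta basis close partners borrow each other's basis functions, and that lowers both the complex and the transition state by a few kcal/mol against the separated molecules. 6.5 kcal/mol at B3LYP-D3(BJ)/def2-SVP, 10.2 kcal/mol at ωB97M-V/def2-TZVP: this step's barrier moves by +3.7 kcal/mol between the two. The class's own record, 667 steps computed alike: a median move of +2.8 kcal/mol, eight of ten from +1.7 kcal/mol to +4.0 kcal/mol: this step lies inside that span. What to allow for on a next step of this class computed alike: 1.2 kcal/mol around the barrier at B3LYP-D3(BJ)/def2-SVP with the class's median added, as in eight of ten or more of these steps. For this step too the sum came within the allowance: 9.3 kcal/mol, 0.9 kcal/mol from its barrier at ωB97M-V/def2-TZVP; without the median added the miss is 3.7 kcal/mol; this step is itself among the 667 steps counted.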